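Which of the two paths that expel sulfur dioxide from a six-membered ring, endo or exo, has the lower barrier, and by how much?

In `O=C[C:3]1=[CH:7][CH2:9][O:5][S@@:1](=O)[CH2:6]1` a formyl group sits on C3, and C3 carries the ring double bond to C7. C3 is also bonded to the methylene carbon C6, which is bonded to S1. C9 is the methylene carbon between C7 and the ring oxygen O5. S1 joins O5 and C6 and carries one further oxygen outside the ring. The ring is made up of C3, C7, C9, O5, S1 and C6.

The step as drawn is `O=C[C:3]1=[CH:7][CH2:9][O:5][S@@:1](=O)[CH2:6]1>>O=C[C:3]([CH:7]=[CH2:9])=[CH2:6].O=[S:1]=[O:5]`. Two bonds break, C6-S1 and C9-O5. In the same step C3-C7 drops to a single bond, while C6-C3, C7-C9 and O5-S1 each rise to a double bond. The products are the diene `[CH2:9]=[CH:7][C:3](=[CH2:6])C=O`, with the formyl group still on C3, and sulfur dioxide, `O=S=O`.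

The fork lies in the shape of the transition state, endo or exo. As drawn, the endo path starts from `O=CC1=CCO[S@@](=O)C1` and the exo path from `O=CC1=CCO[S@](=O)C1`, and the same bonds change on both. These reactants are mirror images, and either enantiomer can take either path. At the transition state the reacting atoms form a ring of six atoms on both paths.

From the structures one would expect any difference between the paths to arise at the transition state. The forecaster pictured the sulfinyl oxygen over the developing diene on the endo path. There it would engage in a weak attraction with the forming carbon-carbon pi bonds. The sulfur lone pair would face the diene on the exo path, and a filled lone pair above a filled pi system should be mildly repulsive. The forecaster reasoned that the formyl group on C3 should slightly strengthen the attraction to the oxygen on the endo path. It assumed that C6-S1 and C9-O5 would stretch almost equally on both paths. The forecaster expected that the endo path would have the lower barrier. It thought that the gap would be a narrow one, since contacts of this type should be weak and the bonding pattern would stay the same.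

Unless something else is named, an energy here is an electronic energy at ωB97M-V/def2-TZVP on geometries from B3LYP-D3(BJ)/def2-SVP in the gas phase, and a barrier is counted from the reactant at its lowest located minimum. The blind forecast that the endo path would have the lower barrier holds: the barrier in electronic energy above the reactant at its lowest located minimum at ωB97M-V/def2-TZVP//B3LYP-D3(BJ)/def2-SVP in the gas phase on the exo path, 30.4 kcal/mol, is higher than that on the endo path, 29.1 kcal/mol. On the size of the gap, the blind forecast of 1.5 kcal/mol for the gap by which the endo path would lie below the other, both barriers taken in electronic energy above the reactant at its lowest located minimum at ωB97M-V/def2-TZVP//B3LYP-D3(BJ)/def2-SVP in the gas phase, came out 0.2 kcal/mol too large, which counts as a hit. The endo path is favoured over the exo path, of the paths computed, and the barrier in electronic energy above the reactant at its lowest located minimum at ωB97M-V/def2-TZVP//B3LYP-D3(BJ)/def2-SVP in the gas phase of the exo path lies 1.3 kcal/mol above that of the endo path.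

The next question is what separates the two transition states. Charges are IAO charges and bond orders are Wiberg bond orders in the IAO basis, at B3LYP-D3(BJ)/def2-SVP. The transition state is central in both paths. For the reacting atoms, the two paths are about the same in the mean share of their change in bond order that the two breaking bonds have made, the charge on C6, the charge on C9, the charge on O5, the charge on S1 and the synchronicity, all at the transition state. The two paths share their products, and on that side the reaction energy in electronic energy between the separate, relaxed molecules of the two sides at ωB97M-V/def2-TZVP//B3LYP-D3(BJ)/def2-SVP in the gas phase on the endo path, 12.6 kcal/mol, and that on the exo path, 12.6 kcal/mol, are about the same. For comparison, the barrier in electronic energy above the reactant at its lowest located minimum at B3LYP-D3(BJ)/def2-SVP in the gas phase on the endo path, 25.0 kcal/mol, and that on the exo path, 25.2 kcal/mol, are about the same.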